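`C[Si](C)(C)[C@@H:5]1[C:3](=O)[CH:9]=[C:7]1C(F)F>>C[Si](C)(C)/[CH:5]=[C:7](\C(F)F)[CH:9]=[C:3]=O`

`C[Si](C)(C)[C@@H:5]1[C:3](=O)[CH:9]=[C:7]1C1CC1>>C[Si](C)(C)/[CH:5]=[C:7](\C1CC1)[CH:9]=[C:3]=O`

Taken from left to right as drawn, the one reaction is an electrocyclic ring opening of a cyclobutenone to a vinylketene and so is the other.

Same in both, the whole reacting skeleton: on the left-hand side, the difluoromethyl member and the cyclopropyl member each have a four-membered ring with a ketone carbonyl, a ring double bond and a trimethylsilyl group on the saturated ring carbon. On the right-hand side, each has an open chain ending in a ketene. Labels, for both members alike: the ring is C3, C5, C7 and C9, with the carbonyl oxygen on C3, the silyl group on C5, and the ring double bond at C9-C7. C3-C5 breaks, and the ring is gone. C7-C5 rises to a double bond. C3-C9 rises to a double bond, which leaves C3 as the ketene carbon, double-bonded to C9 and to its oxygen. C9-C7 drops to a single bond.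

The one thing swapped between the members is the group on C7: difluoromethyl in one, cyclopropyl in the other. So it sits right on an atom whose bonds change. On the left, C7 is the ring carbon joined to C5, an end of the bond that breaks. On the right, C7 is the chain carbon between C5 and C9.

The reaction energies compared come from the single level B3LYP-D3(BJ)/def2-SVP, for the gas phase; both reaction energies are defined alike: the difference between the reactant and the product, each at its lowest located minimum, with the left-hand side subtracted; lower means further towards the negative; at 1.0 kcal/mol or less apart, two reaction energies are too close to call; structures are not part of the comparison: reactants and products are those of B3LYP-D3(BJ)/def2-SVP, and so are the harmonic frequencies; in the free energies the temperature is 298.15 K and each molecule is an ideal gas at 1 atm.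

In electronic energy the reaction energy of the difluoromethyl member is -3.1 kcal/mol and that of the cyclopropyl member 1.8 kcal/mol; the difference comes to 4.9 kcal/mol, and the lower value belongs to the difluoromethyl member.

In free energy the difluoromethyl member shows a reaction energy of -4.7 kcal/mol, the cyclopropyl member one of 0.0 kcal/mol: the difluoromethyl member is lower in reaction energy by 4.7 kcal/mol.

Run the cyclopropyl member's reaction forwards and the difluoromethyl member's backwards, on paper: the energy of that exchange is the cyclopropyl member's reaction energy less the difluoromethyl member's.

As the kind of energy changes, the difluoromethyl member's reaction energy shifts by -1.6 kcal/mol, the cyclopropyl member's by -1.8 kcal/mol; the difference reads +4.9 kcal/mol in electronic energy and +4.7 kcal/mol in free energy and so changes by 0.2 kcal/mol.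

From 256 reactions of this class 275 pairs were formed and counted: by size, reaction energies shift by 2.0 kcal/mol in the median and differences change by 0.5 kcal/mol; eight in ten differences change by no more than 1.0 kcal/mol; 198 pairs can be ranked in electronic energy, and in free energy the ranking is unchanged in 188, reversed in none and lost, as too close, in 10; this pair is part of that count.

Given a further pair from this class, the difference in electronic energy is kept as the estimate in free energy, with 1.0 kcal/mol either way covering eight cases out of ten; the ranking is kept in 188 of 198 ranked pairs; for a single reaction energy the median shift is 2.0 kcal/mol, two times the difference's 0.5 kcal/mol or more; what is measured is the change of the kind of energy, not the error of the harmonic treatment.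

This pair: a change of 0.2 kcal/mol in the difference, within the 1.0 kcal/mol that covers eight pairs in ten; the ranking is the same both times: the difluoromethyl member lies lower in electronic energy and in free energy.

How often such an estimate holds was counted on some computed cases of the class; for further cases it may hold less often.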